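The question: what does going from the level at which the structures were optimised to other levels do to the barrier of this step, `c1ccc([N+:7](=[CH2:1])[O-:6])cc1.OC[C:4]#[CH:2]>>OC[C:4]1=[CH:2][O:6][N:7](c2ccccc2)[CH2:1]1`, when every other level is a single point on those structures?

Two new bonds have to be made, C1-C4 and O6-C2. No bond of the drawing has to be broken outright. C1 is the methylene carbon of `[CH2:1]=[N+:7]([O-:6])c1ccccc1`, doubly bonded to N7, and N7 also carries O6 and the phenyl ring. C2 is the terminal carbon of `[CH:2]#[C:4]CO`, and C4 bears the hydroxymethyl group. C1-N7 drops to a single bond, and the triple bond C4-C2 drops to a double bond. Closing the two new bonds gives `OC[C:4]1=[CH:2][O:6][N:7](c2ccccc2)[CH2:1]1`, a ring of five atoms: C1, C4, C2, O6 and N7. As drawn, from left to right, this step is a 1,3-dipolar cycloaddition of a nitrone to an alkyne.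

The saddle point between the two sides was optimised at B3LYP-D3(BJ)/def2-SVP, and there the reacting atoms form a ring of five atoms. The minima on both sides were optimised at that level too, and each further level is a single point on those geometries. How high is the barrier at the level of the geometries? What does each further level do to that barrier, and by how much? The setting, unless another is named: electronic energy, B3LYP-D3(BJ)/def2-SVP, the gas phase, with a barrier measured from the separated molecules.

The first comparison changes the basis set alone. Set against B3LYP-D3(BJ)/def2-SVP, B3LYP-D3(BJ)/def2-TZVP//B3LYP-D3(BJ)/def2-SVP raises the barrier, counted from the separated molecules, by 5.2 kcal/mol; both barriers are in electronic energy in the gas phase. The second changes functional and basis set at once. Set against B3LYP-D3(BJ)/def2-SVP, PBE0-D3(BJ)/def2-TZVP//B3LYP-D3(BJ)/def2-SVP raises the barrier, counted from the separated molecules, by 3.2 kcal/mol; both barriers are in electronic energy in the gas phase. The third again changes both, with another functional. Set against B3LYP-D3(BJ)/def2-SVP, ωB97M-V/def2-TZVP//B3LYP-D3(BJ)/def2-SVP raises the barrier, counted from the separated molecules, by 5.9 kcal/mol; both barriers are in electronic energy in the gas phase. The fourth changes the functional and keeps the basis set of the geometries' own level. Set against B3LYP-D3(BJ)/def2-SVP, ωB97X-D/def2-SVP//B3LYP-D3(BJ)/def2-SVP raises the barrier, counted from the separated molecules, by 2.9 kcal/mol; both barriers are in electronic energy in the gas phase.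

With the shifts told, the barriers themselves come next, in the same order of levels, opening with the level of the geometries. The barrier in electronic energy above the separated molecules in the gas phase, always with the saddle point and the minima on both sides as optimised at B3LYP-D3(BJ)/def2-SVP, comes to 3.1 kcal/mol at B3LYP-D3(BJ)/def2-SVP, 8.3 kcal/mol at B3LYP-D3(BJ)/def2-TZVP, 6.3 kcal/mol at PBE0-D3(BJ)/def2-TZVP, 9.0 kcal/mol at ωB97M-V/def2-TZVP and 6.0 kcal/mol at ωB97X-D/def2-SVP.

What separates the two ends of the step, the relaxed molecules on the left of the drawing and the product on the right? The calculation gives a reaction energy of -56.5 kcal/mol between the separate, relaxed molecules of the two sides, in electronic energy at B3LYP-D3(BJ)/def2-SVP in the gas phase. Next stands a reaction energy of -48.0 kcal/mol between the separate, relaxed molecules of the two sides, in electronic energy at B3LYP-D3(BJ)/def2-TZVP//B3LYP-D3(BJ)/def2-SVP in the gas phase. The sequence continues with a reaction energy of -57.5 kcal/mol between the separate, relaxed molecules of the two sides, in electronic energy at PBE0-D3(BJ)/def2-TZVP//B3LYP-D3(BJ)/def2-SVP in the gas phase. Then comes a reaction energy of -54.5 kcal/mol between the separate, relaxed molecules of the two sides, in electronic energy at ωB97M-V/def2-TZVP//B3LYP-D3(BJ)/def2-SVP in the gas phase. The last entry is a reaction energy of -61.6 kcal/mol between the separate, relaxed molecules of the two sides, in electronic energy at ωB97X-D/def2-SVP//B3LYP-D3(BJ)/def2-SVP in the gas phase.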